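Looking at `C#[C:2][N:4](C)[C:9](=O)[O:1]C`, the forecaster thought at once of a four-centre shift, in which the alkynyl carbon would wander from nitrogen to the ester oxygen. Let us put the atoms on the board. C2 is the alkyne carbon attached to N4. N4 also carries a methyl group and the carbamate carbon C9. C9 bears the carbonyl oxygen and the methoxy oxygen O1. On the product side we have `C#[C:2][O:1]C` and `C[N:4]=[C:9]=O`. O1-C2 forms, N4-C2 breaks, C9-O1 breaks, and N4-C9 gains double-bond character. The reacting atoms C2, N4, C9 and O1 make a ring of four atoms at the transition state.

The forecaster reasoned that such a shift should be costly, since the migrating carbon would have to be partly bonded to both N4 and O1 at once within a tight ring. It thought that a linear carbon could ease this somewhat, and that the alkyne could spread some charge. The forecaster judged the reactant to be stabilised by its nitrogen lone pair, and it judged the alkynyl ether to be a high-energy product. From this it expected a transition state on the product side. The forecaster pictured N4-C2 as already strongly stretched there, and it expected C9-O1 to be stretched somewhat less.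

Now we go to the optimised saddle point, bond by bond. We start with the bond from nitrogen to the alkyne. In the calculation we find an N4-C2 distance of 1.35 Å at the reactant end of the path and then an N4-C2 distance of 1.49 Å at the transition state. For this distance, the forecast of 2.00 Å for N4-C2 came out 0.51 Å too long. Next we look at the carbamate carbon-oxygen bond. The geometries show a C9-O1 distance of 1.34 Å at the reactant end of the path and a C9-O1 distance of 1.95 Å at the transition state. The forecast of 1.78 Å for C9-O1 came out 0.17 Å too short. The new bond stands at an O1-C2 distance of 1.47 Å, on its way to an O1-C2 distance of 1.30 Å at the product end of the path.

What moves at the saddle point? The structure has a single imaginary frequency of 237i cm-1, and of the stretching of the three forming and breaking bonds in the imaginary mode, C9-O1 makes up 83%.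

How far has each bond come? A word on terms here: by bond order is meant the Wiberg bond order in the IAO basis, by charge the IAO charge, at B3LYP-D3(BJ)/def2-SVP. Going round the ring, C9-O1 has made 72% of its change in bond order at the transition state, O1-C2 has made 68% of its change in bond order, and N4-C2 has made 27% of its change in bond order. We also note that along the path C9-O1 changes before N4-C2, and along the path N4-C2 lags behind O1-C2. Over the whole set, on average the three forming and breaking bonds stand at 56% of their change in bond order at the transition state. As to where the saddle point lies on the path, the blind forecast that the transition state would be late does not hold: this is a central transition state.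

That leaves the height of the climb. Our convention: energies are given in electronic energy at ωB97M-V/def2-TZVP//B3LYP-D3(BJ)/def2-SVP in the gas phase, unless something else is named, and a barrier is counted from the minimum at the reactant end of the path. The two ends of the path are separated by a 27.4 kcal/mol reaction energy in electronic energy between the minima at the two ends of the path at ωB97M-V/def2-TZVP//B3LYP-D3(BJ)/def2-SVP in the gas phase. Across the three methods we have at hand, the barrier in electronic energy above the minimum at the reactant end of the path in the gas phase, always with the saddle point and the minima on both sides as optimised at B3LYP-D3(BJ)/def2-SVP, comes to 70.8 kcal/mol at B3LYP-D3(BJ)/def2-SVP, 76.6 kcal/mol at M06-2X/def2-TZVP and 73.0 kcal/mol at ωB97M-V/def2-TZVP. On that final figure, the blind forecast of 50.0 kcal/mol for the barrier in electronic energy above the minimum at the reactant end of the path at ωB97M-V/def2-TZVP//B3LYP-D3(BJ)/def2-SVP in the gas phase came out 23.0 kcal/mol too low.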